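Which bonds change in the step `[Pd:5]<-1(<-[CH2:1]=[CH:3]1C(OC)=O)([c:4]1cccc(Cl)c1-c1noc(c1C(=O)Nc1c(C)cccc1)C)(<-[P:2](C)(C)c1ccccc1)[Br:6]>>[Pd:5]<-1<-2([C@@H:3]([CH2:1][c:4]32c(c(cc[cH]31)Cl)-c1c(C(=O)Nc2c(cccc2)C)c(C)on1)C(OC)=O)(<-[P:2](C)(C)c1ccccc1)[Br:6]`? As drawn, C4-C1 forms, Pd5-C1 breaks and Pd5-C4 loosens. The change drawn is an insertion of an alkene into a bond between palladium and an aryl carbon. In the starting complex Pd5 holds dimethylphenylphosphine and bromide. Behind the energies and coordinates stands the neural network potential OrbMol v2. The alkene is C1-C3, with a methyl ester on C3 and C1 as its unsubstituted end. C4 belongs to a benzene ring whose neighbouring carbon carries an isoxazole, and the carbon after that one carries a chlorine. The isoxazole has a methyl group and an amide, and the amide nitrogen bears a methylphenyl ring. In the drawing of the end, C1 is bonded to C3 and C4, and C3 carries Pd5, the ester and a hydrogen, while P2 and Br6 stay bonded to Pd5. At the start C4 stands across Pd5 from Br6, at the end C3 from P2; rearranged forms were left out.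

The forecaster was given the structures, the type of step, the method and a remark on the start, and no number. The forecaster took C4 for a good migrating group, its ring electron-rich at the ipso carbon and able to lean its pi face toward C1 during the move. It weighed that against a neutral complex with a strongly donating bromide, which left the metal less electrophilic and the alkene less activated than in a charged analogue, and it settled on a moderate barrier rather than a very low one. The ester on C3, it reasoned, polarised the alkene so that the unsubstituted end C1 took the aryl while the metal stayed on C3, the favoured orientation. The phosphine seemed small enough to add little strain, and the ortho isoxazolyl group seemed to turn the ring out of the plane, helping its face meet C1 at the price of some crowding. It judged the exchange of a pi bond and a metal-aryl bond for a carbon-carbon sigma bond and a metal-alkyl bond clearly downhill. For the saddle point it pictured a fairly early to middling structure, with the three-centre contact keeping Pd5-C4 only slightly stretched.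

Now the calculation, with bond lengths first and the forming bond in the lead. C4-C1 moves from 2.69 Å at the outset to 1.95 Å at the top and to 1.52 Å at the finish. For C4-C1 at the saddle point the guess was 2.01 Å, 0.06 Å too long. Turn next to the bonds at the metal. Pd5-C4 is 2.01 Å at the outset and 2.10 Å at the top. The guess for Pd5-C4 at the saddle point, 2.08 Å, turned out 0.02 Å too short. Pd5-C1 is 2.39 Å at the outset, 2.30 Å at the top and 2.73 Å at the finish. Pd5-C3 moves from 2.12 Å at the top to 2.06 Å at the finish. C3-C1 passes from 1.35 Å at the outset to 1.43 Å at the top and to 1.53 Å at the finish. The two ligands that stay on the metal have their own figures. Pd5-P2 moves from 2.28 Å through 2.34 Å at the top to 2.41 Å. At the top Pd5-Br6 comes to 2.48 Å; it is 2.55 Å at the outset and 2.44 Å at the finish. The angle P2-Pd5-Br6 is 93° at the outset, 93° at the top and 90° at the finish. The ring that moved stays on Pd5 at the end, side-on through C4 and its neighbour.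

Now the energies. OrbMol v2 aims to copy ωB97M-V/def2-TZVPD, and a small network taught at that level on like steps corrected the electronic energies. The alkene starts near the plane of the other ligands, so no turn from an upright form is in the barrier. Barriers count from the first minimum, in gas-phase electronic energy. The step needs a climb of 11.2 kcal/mol to the saddle point. The barrier rests on one starting conformer. On the barrier the forecaster offered 16.0 kcal/mol, which is 4.8 kcal/mol too high. The step ends 6.0 kcal/mol below its start. The finish then faces an activation barrier of 17.2 kcal/mol for the way back. On end minus start the forecaster named -10.0 kcal/mol, which is 4.0 kcal/mol too low.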